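In `CC[N:5]=[N+:4]=[N-:6].FC(F)(F)[C:1]#[N:9]>>CC[n:5]1[n:4][n:6][n:9][c:1]1C(F)(F)F`, an ethyl group sits on N5 at one end of a chain of three nitrogens, and a trifluoromethyl group sits on C1, the carbon of the cyano group. N6 stands at the free end of that chain, and N9 is the nitrogen of the cyano group. As drawn, from left to right, this step is a 1,3-dipolar cycloaddition of an organic azide to a nitrile. Partner A is `CC[N:5]=[N+:4]=[N-:6]`, which bears N4, N5 and N6, and partner B is `[N:9]#[C:1]C(F)(F)F`, which bears C1 and N9. Two bonds form, N5-C1 and N6-N9. The product carries a five-membered ring of four nitrogens and one carbon, with the ethyl and trifluoromethyl groups on neighbouring ring atoms.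

The drawing leaves several things open. How far have the new bonds come at the transition state? What is left of the old multiple bonds there? Which partner hands electrons to the other, and what does it take to bend each one into shape?

The saddle point shows lengths of 1.88 Å for N5-C1 and 2.23 Å for N6-N9 at the transition state. The finished ring has N5-C1 at 1.35 Å at the product end of the path and N6-N9 at 1.35 Å. To put a figure on each bond, note that the charges are IAO charges and the bond orders are of Wiberg's kind, in the IAO basis, at B3LYP-D3(BJ)/def2-SVP. The bond order of N6-N9 at the transition state, 0.29, is smaller than that of N5-C1, 0.43. N5-C1 has made 33% of its change in bond order at the transition state, and N6-N9 has made 22% of its change in bond order. As for the old multiple bonds, the same structure has a bond order of 2.19 for N4-N6 and a bond order of 2.48 for C1-N9. Where does all this place the saddle point between the two ends of the path? On average the two forming bonds stand at 28% of their change in bond order. This is an early transition state, and the path runs in one stage.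

Now the flow of electrons. Partner A has given up 0.18 e of charge at the transition state, and partner B has taken up 0.18 e of charge at the transition state. The nitrogen of the cyano group starts out with a charge of -0.16 e on N9 at the reactant end of the path and reaches a charge of -0.25 e on N9 at the transition state. On the orbital side, the gap from the HOMO of partner A to the LUMO of partner B at B3LYP-D3(BJ)/def2-SVP, 6.1 eV, is smaller than the gap from the HOMO of partner B to the LUMO of partner A at B3LYP-D3(BJ)/def2-SVP, 10.0 eV.

Next comes the bill for all this. Energies are given in electronic energy at ωB97M-V/def2-TZVP//B3LYP-D3(BJ)/def2-SVP in the gas phase, unless something else is named, and a barrier is counted from the complex of the two partners. What does the bending cost each partner? The electronic distortion energy of partner B at B3LYP-D3(BJ)/def2-SVP in the gas phase, 10.2 kcal/mol, is smaller than that of partner A, 19.4 kcal/mol. Set against that bending is an electronic interaction energy of -18.2 kcal/mol between the two distorted partners at the transition state at B3LYP-D3(BJ)/def2-SVP in the gas phase.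

How high is the climb for the whole step? The calculation gives a barrier in electronic energy above the complex of the two partners at ωB97M-V/def2-TZVP//B3LYP-D3(BJ)/def2-SVP in the gas phase that comes to 21.1 kcal/mol. And where does the step end, once the ring has closed? It ends with a -37.6 kcal/mol reaction energy in electronic energy between the minima at the two ends of the path at ωB97M-V/def2-TZVP//B3LYP-D3(BJ)/def2-SVP in the gas phase.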